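In the step `C[C:1]1=[C:6](C(F)(F)F)[CH2:9]O[CH2:5]1>>C[c:1]1[c:6](C(F)(F)F)[cH:9]o[cH:5]1.[H][H]`, the reacting carbons C5 and C9 both stand on the ring oxygen. C5 is joined to C1, which carries the methyl group, and C9 is joined to C6, which carries the trifluoromethyl group. C1 and C6 share the double bond of the starting ring. As drawn, the bonds C5-H5 and H9-C9 break and H9-H5 forms. C9-C6 and C1-C5 gain double-bond character, and C6-C1 drops to a single bond.

As drawn, from left to right, this step is a loss of dihydrogen from a five-membered ring (a 1,4-elimination across the ring).

The forecaster reasoned that C5-H5 and H9-C9 must stretch at once, and that H9-H5 would be short and poorly aligned with them. It expected the ring oxygen to help through its lone pair. The forecaster judged that the two substituents would mostly cancel and shift the barrier only slightly. For the reaction energy, the forecaster argued that two bonds from carbon to hydrogen would be traded for H9-H5 and one further carbon-carbon pi bond. It expected that trade to cost electronic energy, with the substituents changing this little.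

Unless something else is named, an energy here is an electronic energy at ωB97M-V/def2-TZVP on geometries from B3LYP-D3(BJ)/def2-SVP in the gas phase, and a barrier is counted from the reactant at its lowest located minimum. The saddle point stands at a barrier in electronic energy above the reactant at its lowest located minimum at ωB97M-V/def2-TZVP//B3LYP-D3(BJ)/def2-SVP in the gas phase that comes to 54.6 kcal/mol. The blind forecast of 57.0 kcal/mol for the barrier in electronic energy above the reactant at its lowest located minimum at ωB97M-V/def2-TZVP//B3LYP-D3(BJ)/def2-SVP in the gas phase was 2.4 kcal/mol too high.

That figure is only the starting point, since the kind of energy can be chosen too. With zero-point energy included, the calculation has a barrier in electronic energy with zero-point energy above the reactant at its lowest located minimum at ωB97M-V/def2-TZVP//B3LYP-D3(BJ)/def2-SVP in the gas phase that comes to 50.1 kcal/mol. The enthalpy of activation is the heat taken up at constant pressure in passing from the reactant to the saddle point. Here the calculation arrives at a barrier in enthalpy above the reactant at its lowest located minimum at ωB97M-V/def2-TZVP//B3LYP-D3(BJ)/def2-SVP in the gas phase that comes to 49.6 kcal/mol. Next comes a barrier in free energy (harmonic, 1 atm) above the reactant at its lowest located minimum at ωB97M-V/def2-TZVP//B3LYP-D3(BJ)/def2-SVP in the gas phase that comes to 50.8 kcal/mol. The treatment of the low modes gives a barrier in free energy (low modes after Grimme, 1 atm) above the reactant at its lowest located minimum at ωB97M-V/def2-TZVP//B3LYP-D3(BJ)/def2-SVP in the gas phase that comes to 50.7 kcal/mol.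

The method can vary as well, on unchanged structures: with the saddle point and the minima on both sides kept as optimised at B3LYP-D3(BJ)/def2-SVP, the barrier in electronic energy above the reactant at its lowest located minimum in the gas phase comes to 51.8 kcal/mol at B3LYP-D3(BJ)/def2-SVP, 53.5 kcal/mol at B3LYP-D3(BJ)/def2-TZVP, 51.8 kcal/mol at PBE0-D3(BJ)/def2-TZVP, 56.1 kcal/mol at ωB97X-D/6-311+G(d,p) and 54.6 kcal/mol at ωB97M-V/def2-TZVP.

A continuum model comes last: going from the gas phase to a conductor-like polarizable continuum model of acetonitrile at B3LYP-D3(BJ)/def2-SVP, in electronic energy, moves the barrier, counted from the reactant at its lowest located minimum, by 0.4 kcal/mol, which counts as about the same.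

The step ends at a 13.5 kcal/mol reaction energy in electronic energy between the minima at the two ends of the path at ωB97M-V/def2-TZVP//B3LYP-D3(BJ)/def2-SVP in the gas phase. The blind forecast of 12.0 kcal/mol for the reaction energy in electronic energy between the separate, relaxed molecules of the two sides at ωB97M-V/def2-TZVP//B3LYP-D3(BJ)/def2-SVP in the gas phase was 2.3 kcal/mol too low.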